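`CCOc1ccccc1[C:8]1=[CH:9][C:10](=[O:5])[C:1](=[O:2])[O:6]1>>CCOc1ccccc1[C:8]([CH:9]=[C:10]=[O:5])=[O:6].[C-:1]#[O+:2]`

`c1ccc([C:8]2=[CH:9][C:10](=[O:5])[C:1](=[O:2])[O:6]2)c(C2OCCO2)c1>>c1ccc([C:8]([CH:9]=[C:10]=[O:5])=[O:6])c(C2OCCO2)c1.[C-:1]#[O+:2]`

Taken from left to right as drawn, the one reaction is a loss of carbon monoxide from a furan-2,3-dione to an alpha-oxoketene and so is the other.

The one change from structure to structure is a single substituent on the benzene ring: the ethoxy member carries an ethoxy group at the position where the 1,3-dioxolan-2-yl member carries a 1,3-dioxolan-2-yl group. The left-hand side of each reaction is one molecule, a ring of C8, C9, C10, C1 and O6 with the benzene ring bonded to C8, a double bond between C8 and C9, O5 on C10 and O2 on C1. The right-hand side is two molecules: an open chain running from O6 through C8 and C9 to C10 and O5, and carbon monoxide, made up of C1 and O2.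

The bonds O6-C1 and C1-C10 break, and these are the two bonds of the left-hand side that are gone. O6-C8 rises to a double bond. C10-C9 rises to a double bond. C9-C8 drops to a single bond. C1-O2, drawn double on the left-hand side, is drawn triple on the right-hand side, with a formal negative charge on C1 and a formal positive charge on O2.

The changed group stands on the benzene carbon next to the one bonded to C8, on each side of each reaction. It is attached through oxygen in the ethoxy member and through the carbon between the two ring oxygens in the 1,3-dioxolan-2-yl member. Two benzene carbons separate that attaching atom from C8, so the group stands on no atom whose bonds change and next to none.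

Only the kind of energy changes; level and medium stay B3LYP-D3(BJ)/def2-SVP and the gas phase; for both members the reaction energy is taken between the separate, relaxed molecules of the two sides, right-hand side less left-hand side; the structures of reactants and products were optimised once, at B3LYP-D3(BJ)/def2-SVP, and their harmonic frequencies come from that level too; lower means more negative or less positive, and a lower member is named only where the two differ by more than 1.0 kcal/mol; in the free energies the temperature is 298.15 K and each molecule is an ideal gas at 1 atm; one molecule ends as two in both reactions: translation and rotation are gained at the cost of vibration, a gain of entropy that the free energy counts and the electronic energy does not.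

The reaction energies in electronic energy are 24.4 kcal/mol (the ethoxy member) and 22.1 kcal/mol (the 1,3-dioxolan-2-yl member); the two differ by 2.3 kcal/mol, with the 1,3-dioxolan-2-yl member the lower.

In free energy, 7.8 kcal/mol is computed as the reaction energy of the ethoxy member, 6.7 kcal/mol as that of the 1,3-dioxolan-2-yl member; the 1,3-dioxolan-2-yl member's reaction energy is the lower of the two, by 1.1 kcal/mol.

Subtracting the ethoxy member's reaction energy from the 1,3-dioxolan-2-yl member's gives the energy of a formal exchange: the 1,3-dioxolan-2-yl member's reaction forwards, the ethoxy member's backwards.

From electronic energy to free energy, -16.6 kcal/mol is the shift of the ethoxy member's reaction energy and -15.4 kcal/mol that of the 1,3-dioxolan-2-yl member's; with its sign, the difference is -2.3 kcal/mol before and -1.1 kcal/mol after the change, 1.2 kcal/mol apart.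

For 341 pairs from 235 reactions of the class, by size, reaction energies shift by 15.7 kcal/mol in the median and differences change by 0.3 kcal/mol; eight in ten differences change by no more than 0.6 kcal/mol; a lower member can be named in electronic energy in 196 pairs: in free energy the same member is lower in 188, the other in none, and the call is too close in 8; that count includes this pair.

Given a further pair from this class, take the difference as it stands in electronic energy and use that value in free energy: eight pairs out of ten stay within 0.6 kcal/mol; of the 196 ranked pairs the ranking survives in 188; the 0.3 kcal/mol of a difference compares with 15.7 kcal/mol for a reaction energy on its own: at least double; the 0.6 kcal/mol reflects how the differences scatter, not how accurate the harmonic treatment is.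

In this pair the difference changes by 1.2 kcal/mol, outside the rule's 0.6 kcal/mol; the ranking is the same both times: the 1,3-dioxolan-2-yl member lies lower in electronic energy and in free energy.

How often such an estimate holds was counted on some computed cases of the class; for further cases it may hold less often.

B3LYP-D3(BJ)/def2-SVP puts the electronic reaction energies too high: on the same geometries ωB97M-V/def2-TZVP gives +16.6 kcal/mol for the ethoxy member and +14.4 kcal/mol for the 1,3-dioxolan-2-yl member.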